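I look at what is drawn: `Fc1ccc([N:5]=[N+:2]=[N-:8])cc1.FC(F)C[C:4]#[CH:7]>>Fc1ccc(-[n:5]2[n:2][n:8][c:4](CC(F)F)[cH:7]2)cc1`. I begin with the azide. N5 is the nitrogen bonded to the benzene ring, and that ring carries a fluorine opposite N5. N2 is the central nitrogen, with the formal plus charge. N8 is the terminal nitrogen, with the formal minus charge, and it bears no other group. Now the alkyne. C7 is the terminal carbon and bears one hydrogen. C4 is the inner carbon of the triple bond, and beside it stands a methylene group, which leads on to a carbon with two fluorines and one hydrogen.

Two bonds form, N5-C7 and N8-C4. I read the pairing off the labels. N5, with the benzene ring, goes to the carbon with the hydrogen. N8 goes to the carbon with the side chain. So in the drawn product the side chain stands on C4, next to N8, and C7 keeps its hydrogen, next to N5. C7-C4 is drawn as a triple bond in the alkyne, and N5-N2 and N2-N8 are drawn as double bonds in the azide. The product holds a five-membered ring with three nitrogens and two carbons.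

As drawn, from left to right, this step is a 1,3-dipolar cycloaddition of an azide to an alkyne.

Good, the drawing is settled. Now I follow the path from the reactant end. For the energies I hold to one convention: unless something else is named, barriers are counted from the complex of the two partners and given in electronic energy, in the gas phase, at B3LYP-D3(BJ)/def2-SVP. One more term: by bond order is meant the Wiberg bond order in the IAO basis, by charge the IAO charge.

Where on the path does the transition state lie? The transition state comes at 30% of the stretch of the path in which the bonds change. I look at the atoms N5, C7, N8 and C4 there. The point at 30% of the stretch of the path in which the bonds change has an electronic energy at B3LYP-D3(BJ)/def2-SVP in the gas phase of 19.4 kcal/mol above the complex of the two partners, with 2.19 Å for N5-C7 (bond order 0.27), 2.17 Å for N8-C4 (0.30).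

How high is the climb to that saddle point? The calculation gives a barrier of 19.4 kcal/mol at B3LYP-D3(BJ)/def2-SVP in the gas phase, in electronic energy, above the complex of the two partners. Beside it stands a barrier of 23.6 kcal/mol at ωB97M-V/def2-TZVP//B3LYP-D3(BJ)/def2-SVP in the gas phase, in electronic energy, above the complex of the two partners.

How far have the two forming bonds come at the transition state? The two forming bonds have made 22% of their change in bond order at the transition state, on average: by that measure (under 40% early, over 60% late) it is early; where it lies on the way, in per cent of the stretch, is another measure. Along the path the bonds change in one stage.

I go on along the path and read N5-C7 and N8-C4 once more. The point at 97% of the stretch of the path in which the bonds change has an electronic energy at B3LYP-D3(BJ)/def2-SVP in the gas phase of 48.8 kcal/mol below the complex of the two partners, with 1.48 Å for N5-C7 (bond order 1.15), 1.40 Å for N8-C4 (1.25). At 97% of that stretch the path is not yet at its end: the energy there lies 19.0 kcal/mol above the minimum at the product end of the path. The whole step has a reaction energy of -67.8 kcal/mol at B3LYP-D3(BJ)/def2-SVP in the gas phase, in electronic energy, between the minima at the two ends of the path.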